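Start with what the forecaster could see, and what it could not. It had the structures, the bonds that change, the level and the medium, and it had no number from the calculation. You get the same view: `C[O:4][C:9]1(O)[O:2][CH:3]1C.C=[CH2:7]>>C=[CH:7][O:4]C.C[CH2:3][C:9](O)=[O:2]`. Partner A is `C=[CH2:7]`, which bears H7 and C7, and partner B is `C[O:4][C:9]1(O)[O:2][CH:3]1C`, which bears O2, C3, O4 and C9.

Read the drawing with me. Partner B holds a three-membered ring of C9, O2 and C3. C9 also carries a hydroxyl group and the methoxy oxygen O4, and C3 carries a methyl group. Two bonds form, C3-H7 and C7-O4. Three break: H7-C7, C9-O4 and C3-O2. C9-O2 rises to a double bond, and the reacting atoms H7, C3, O2, C9, O4 and C7 make a ring of six atoms at the transition state.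

What can you reason from that alone? The forecaster reasoned that opening the three-membered ring and forming the carbonyl group should make the step strongly exothermic. It argued that this should keep the transition state from being late. It expected the cost to come from breaking a carbon-hydrogen bond at C7 with no substituent there to help. It also expected O4 to attach reluctantly to an alkene carbon that it judged electron-rich. The forecaster thought that five bond changes around one ring would demand a highly organised geometry. It guessed a figure for the barrier from these costs. It pictured H7 roughly midway between C7 and C3. It expected C9-O4 to be stretched but not yet cleaved. The forecaster concluded that driving force and intrinsic cost should balance to place the transition state at the centre.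

Now to the calculation. Where does the migrating hydrogen stand at the saddle point? On the side it departs from, the path gives an H7-C7 distance of 1.10 Å at the reactant end of the path and an H7-C7 distance of 1.28 Å at the transition state. On the receiving carbon the optimised structure has a C3-H7 distance of 1.32 Å, on the way to a C3-H7 distance of 1.10 Å at the product end of the path. The blind forecast of 1.40 Å for C3-H7 at the transition state came out 0.08 Å too long, which counts as a hit.

And the methoxy oxygen? On C9 the path begins with a C9-O4 distance of 1.36 Å at the reactant end of the path and reaches a C9-O4 distance of 1.61 Å at the transition state. The forecast of 1.95 Å for C9-O4 came out 0.34 Å too long. Its new partner stands off with a C7-O4 distance of 2.06 Å, and the path ends with a C7-O4 distance of 1.35 Å at the product end of the path. The ring bond goes from a C3-O2 distance of 1.47 Å at the reactant end of the path to a C3-O2 distance of 2.33 Å at the transition state.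

How far has each bond come? Here by bond order is meant the Wiberg bond order in the IAO basis, by charge the IAO charge, at B3LYP-D3(BJ)/def2-SVP. C3-O2 has made 90% of its change in bond order at the transition state, and C3-H7 has made 48% of its change in bond order. H7-C7 has made 47% of its change in bond order, C9-O4 has made 39% of its change in bond order, and C7-O4 has made 27% of its change in bond order. The optimised structure also has C9-O2 with a bond order of 1.43. The several forming and breaking bonds have made 50% of their change in bond order on average. For the look of the transition state, the blind forecast that the transition state would be central holds: this is a central transition state. As for the sequence, along the path C3-O2 changes before C7-O4. The path has a single stage.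

Which orbital pair lies closer? The gap from the HOMO of partner A to the LUMO of partner B at B3LYP-D3(BJ)/def2-SVP, 8.8 eV, is larger than the gap from the HOMO of partner B to the LUMO of partner A at B3LYP-D3(BJ)/def2-SVP, 7.6 eV.

You can now turn to the energy. Energies are given in electronic energy at M06-2X/def2-TZVP//B3LYP-D3(BJ)/def2-SVP in the gas phase, unless something else is named, and a barrier is counted from the separated molecules. Across the whole step the calculation gives a -36.1 kcal/mol reaction energy in electronic energy between the separate, relaxed molecules of the two sides at M06-2X/def2-TZVP//B3LYP-D3(BJ)/def2-SVP in the gas phase. What does it cost to bring the two partners into their shapes at the saddle point? The electronic distortion energy of partner B at B3LYP-D3(BJ)/def2-SVP in the gas phase, 58.9 kcal/mol, is larger than that of partner A, 18.6 kcal/mol. The 18.6 kcal/mol of electronic energy to distort partner A, the 58.9 kcal/mol of electronic energy to distort partner B and the electronic interaction energy of -13.1 kcal/mol between them add up to the barrier of 64.4 kcal/mol in electronic energy above the separated molecules at B3LYP-D3(BJ)/def2-SVP in the gas phase.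

How high is the climb, then? The calculation arrives at a barrier of 78.1 kcal/mol in electronic energy above the separated molecules at M06-2X/def2-TZVP//B3LYP-D3(BJ)/def2-SVP in the gas phase. The blind forecast of 58.0 kcal/mol for the barrier in electronic energy above the separated molecules at M06-2X/def2-TZVP//B3LYP-D3(BJ)/def2-SVP in the gas phase came out 20.1 kcal/mol too low.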